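Which bonds change in the step `Br[C:4]#[N+:6][O-:5].CC(=O)/[CH:2]=[CH:1]/C(C)C>>CC(=O)[C@H:2]1[O:5][N:6]=[C:4](Br)[C@@H:1]1C(C)C`, and how high is its barrier from one surrounding to another?

The ring of the reacting atoms at the saddle point has five members, C4, N6, O5, C2 and C1, and in the transition state the acetyl carbonyl group is s-cis to the reacting C1-C2 double bond. One partner is the nitrile oxide `Br[C:4]#[N+:6][O-:5]`, which offers the chain C4, N6, O5. Bromine is bound to C4, a triple bond joins C4 to N6, N6 carries a formal plus charge, and O5 carries a formal minus charge. The other partner is the enone `CC(=O)/[CH:2]=[CH:1]/C(C)C`, which offers the double bond between C2 and C1. C2 bears the acetyl group and C1 bears the isopropyl group. Each end of the chain meets one carbon of that double bond: C4 bonds to C1 and O5 bonds to C2, so the acetyl group ends up next to the ring oxygen and the isopropyl group next to the carbon that bears bromine. The product `CC(=O)[C@H:2]1[O:5][N:6]=[C:4](Br)[C@@H:1]1C(C)C` holds a ring of five atoms, with O5 joined to N6 and N6 joined to C4 by a double bond. The formal charges on N6 and O5 are gone as drawn, and C1 and C2 are now stereocentres, each bearing one hydrogen. The step has one saddle point, and all the energies below belong to it.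

No structure was relaxed in a solvent: each number there rests on single points at the gas-phase geometries and is set against the gas phase; energies are electronic, at B3LYP-D3(BJ)/def2-SVP, the barrier counted from the complex of the two partners; 0.5 kcal/mol or less counts as about the same. For that saddle point the calculation gives a barrier of 9.7 kcal/mol in the gas phase. The acetyl group on C2 and the isopropyl group on C1 stay as drawn from partners to product. In the conductor-like model acetonitrile raises the barrier by 0.4 kcal/mol and toluene raises it by 0.3 kcal/mol: both count as about the same as in the gas phase. In SMD acetonitrile lowers the barrier by 0.2 kcal/mol and toluene raises it by 0.2 kcal/mol: both count as about the same as in the gas phase. Bromine likewise stays on C4. For acetonitrile SMD leaves the barrier 0.6 kcal/mol below the conductor-like model's, the larger of the two gaps between the models. The charges are IAO charges. The labelled atoms are C4, N6 and O5 of the nitrile oxide and C1 and C2 of the enone; C4-C1 and O5-C2 form as new bonds, C4-N6 drops to a double bond, and C1-C2 drops to a single bond. Signs aside, the labelled atoms bear 0.22 e less charge at the transition state than at the reactant end of the path. Take 100 steps computed alike whose labelled atoms bear over 0.10 e less charge, signs aside, at the transition state: acetonitrile in the conductor-like model lowers the barrier in 30 of them, leaves it about the same in 35 and raises it in 35; this step is among the 35 with about the same barrier; in SMD acetonitrile leaves this step's barrier about the same.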